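Across `Fc1ccc([C:3]#[N+:9][O-:7])cc1.C[C:8]#[CH:4]>>C[c:8]1[c:3](-c2ccc(F)cc2)[n:9][o:7][cH:4]1`, C3-C8 and O7-C4 are the two bonds that form, and as drawn no bond breaks. In the same step C3-N9 goes from a triple to a double bond, and C8-C4 goes from a triple to a double bond. One molecule is a benzene ring with a fluorine atom on one carbon and, on the carbon opposite, a chain of three atoms. C3 is the chain's carbon, attached to the ring; N9 stands in the middle with a positive formal charge; O7 stands at the end with a negative formal charge. The other molecule is propyne. Its C8 bears a methyl group, and its C4 stands at the end of the chain and bears one hydrogen. Both formal charges are gone in the product: N9 and O7 are neutral, and O7 is now bonded to N9 and C4. The product's new ring has five members: one oxygen, one nitrogen and three carbons.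

For this reaction's class there is a card (a summary in numbers, counted over reactions of one class), made from 47 reactions that we computed ourselves; as drawn, each is a 1,3-dipolar cycloaddition of a nitrile oxide to an alkyne; they all pair a nitrile oxide with a terminal alkyne; where a reaction has more than one path, the card counts the one that bonds the substituted carbon of the alkyne to the carbon end of the dipole. The setting: electronic energy, ωB97M-V/def2-TZVP//B3LYP-D3(BJ)/def2-SVP, the gas phase; a barrier is measured from the separated molecules. With 14.2 kcal/mol as their median, eight of ten of the card's barriers fall between 10.7 kcal/mol and 16.7 kcal/mol. As an estimate for a member left out, the median of the others has a mean absolute error of 1.9 kcal/mol; for 66% of the members it lies within two kcal/mol. The card's estimate for this reaction, made without it, comes to 14.2 kcal/mol. The barrier that the calculation finds for this reaction is 16.6 kcal/mol. This reaction's barrier falls at the upper edge of the span of eight of ten of the card's barriers, within 0.1 kcal/mol of that end. At 2.4 kcal/mol too low, the estimate's miss is larger than the card's mean error of 1.9 kcal/mol. At the saddle point, C3-C8: between 2.20 Å and 2.29 Å in eight of ten of the card's reactions, 2.25 Å by the card's estimate, 2.24 Å in the calculation; O7-C4: between 2.26 Å and 2.39 Å in eight of ten of the card's reactions, 2.33 Å by the card's estimate, 2.26 Å in the calculation.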